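Start at the reactant end of the path, with the drawing and nothing taken on trust. The step as drawn is `N#C[C:4]1=[C:2](c2ccc(F)cc2)[C@H:7]2O[C@@H:3]1[CH:5]=[CH:1]2>>N#C[c:4]1[c:2](-c2ccc(F)cc2)[cH:7]o[cH:3]1.[CH:1]#[CH:5]`. The step drawn here, read from left to right, is a retro-Diels-Alder loss of an alkyne from a 7-oxanorbornadiene to a furan.

Read the left side atom by atom. C3 and C7 are the two bridgeheads, and the oxygen joins them directly. Two carbon bridges join them as well: C2 and C4 share a double bond, and so do C1 and C5. C2 bears the fluorophenyl group, C4 bears the cyano group, and C1 and C5 each carry a hydrogen. The reactant holds two five-membered rings that share the oxygen.

Now the right side. The oxygen, C3, C4, C2 and C7 stand in the furan, with both substituents where they were, and C1 and C5 have gone off as the alkyne, drawn with a triple bond between them. Two bonds must break for that: C7-C1 breaks and C3-C5 breaks. The oxygen stays bonded to C3 and C7 on both sides of the arrow.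

Heights and distances lie beyond any drawing, and they have to come from the calculation. Its terms come at once: barriers are counted from the minimum at the reactant end of the path; unless something else is named they are given in electronic energy, in the gas phase, at B3LYP-D3(BJ)/def2-SVP. Its yardstick for the bonds needs stating as well: by bond order is meant the Wiberg bond order in the IAO basis, by charge the IAO charge. The path has a single stage.

Take C7-C1 and C3-C5 at the opening of the stretch in which they change. How long are they there, and how strong? 4% into the stretch of the path in which the bonds change, the electronic energy at B3LYP-D3(BJ)/def2-SVP in the gas phase stands at 7.3 kcal/mol above the minimum at the reactant end of the path; C7-C1 is 1.69 Å long (bond order 0.90), C3-C5 is 1.65 Å long (0.91).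

Where does the transition state lie? The transition state lies at 53% of the stretch of the path in which the bonds change. How long are C7-C1 and C3-C5 at that saddle point? 53% into the stretch of the path in which the bonds change, the electronic energy at B3LYP-D3(BJ)/def2-SVP in the gas phase stands at 40.1 kcal/mol above the minimum at the reactant end of the path; C7-C1 is 2.19 Å long (bond order 0.37), C3-C5 is 2.14 Å long (0.39).

How high is the climb to it? The calculation gives a barrier of 40.1 kcal/mol in electronic energy above the minimum at the reactant end of the path at B3LYP-D3(BJ)/def2-SVP in the gas phase. Beside it stands a barrier of 43.6 kcal/mol in electronic energy above the minimum at the reactant end of the path at ωB97M-V/def2-TZVP//B3LYP-D3(BJ)/def2-SVP in the gas phase.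

How much of their change in bond order have the two breaking bonds made at that point? The two breaking bonds have made 61% of their change in bond order at the transition state, on average: by that measure (under 40% early, over 60% late) it is late; where it lies on the way, in per cent of the stretch, is another measure.

Past the top, what is left of C7-C1 and C3-C5? 74% into the stretch of the path in which the bonds change, the electronic energy at B3LYP-D3(BJ)/def2-SVP in the gas phase stands at 34.6 kcal/mol above the minimum at the reactant end of the path; C7-C1 is 2.39 Å long (bond order 0.15), C3-C5 is 2.36 Å long (0.16). The point at 74% of that stretch is not the path's end: its energy stands 20.7 kcal/mol above the minimum at the product end of the path. The step carries a reaction energy of 13.9 kcal/mol in electronic energy between the minima at the two ends of the path at B3LYP-D3(BJ)/def2-SVP in the gas phase.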